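The question is what the step `COC(=O)c1cc[c:3](-[c:2]2[n:4][o:7][c:9](=O)[o:8]2)cc1>>COC(=O)c1cc[c:3]([N:4]=[C:2]=[O:8])cc1.O=[C:9]=[O:7]` does: which bonds change, in what sequence, and how high is the barrier?

The reactant holds a five-membered heterocycle joined to a benzene ring. C2 is the ring carbon that carries this benzene ring through C3, and the ester group stands para to C3. Next to C2 stand N4 and O8. N4 is joined to O7, and C9 is the carbonyl carbon between O7 and O8.

The step drawn here, read from left to right, is a loss of carbon dioxide from a dioxazolone to an isocyanate (the Lossen type).

As drawn, C3-N4 forms, while C3-C2, N4-O7 and C9-O8 break. C9 and O7 end up in carbon dioxide, and C2, N4 and O8 end up in the isocyanate group on the benzene ring.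

From the structures one would expect the weak bond N4-O7 to fail first. The forecaster reasoned that C9-O8 should follow because C9 could become linear carbon dioxide only with both ring connections gone. The forecaster expected the aryl group to stay largely on C2 at the transition state, and that the migration would finish beyond the barrier. That would give two stages sharing one transition state, with loss of carbon dioxide and then the aryl shift. The forecaster judged that the transition state would sit about midway. It reasoned that the weak nitrogen-oxygen bond and the drive to form carbon dioxide should give the barrier of a thermal decomposition under moderate heating.

What follows is electronic energy at B3LYP-D3(BJ)/def2-SVP in the gas phase wherever nothing else is named, with each barrier counted from the minimum at the reactant end of the path. Charges are IAO charges and bond orders are Wiberg bond orders in the IAO basis.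

Where does the transition state lie? The transition state comes at 37% of the stretch of the path in which the bonds change. The blind forecast that the transition state would be central holds: the four forming and breaking bonds have made 45% of their change in bond order at the transition state, on average: by that measure (under 40% early, over 60% late) it is central; where it lies on the way, in per cent of the stretch, is another measure.

How high is the barrier? The calculation gives a barrier in electronic energy above the minimum at the reactant end of the path at ωB97M-V/def2-TZVP//B3LYP-D3(BJ)/def2-SVP in the gas phase that comes to 45.2 kcal/mol, and beside it stands a barrier in electronic energy above the minimum at the reactant end of the path at B3LYP-D3(BJ)/def2-SVP in the gas phase that comes to 42.6 kcal/mol. The blind forecast of 32.0 kcal/mol for the barrier in electronic energy above the minimum at the reactant end of the path at B3LYP-D3(BJ)/def2-SVP in the gas phase came out 10.6 kcal/mol too low.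

As to the shape of the path, the blind forecast that the path would run in two stages does not hold: the path runs in one stage.

In what sequence do the bonds change? Along the path C3-N4 lags behind N4-O7, and along the path C9-O8 changes before C3-C2. Now the pair N4-O7 and C9-O8. The blind forecast that N4-O7 would change before C9-O8 along the path stays open: the calculation does not settle it.

Take C3 and N4 beyond the transition state: 49% into the stretch of the path in which the bonds change, the electronic energy at B3LYP-D3(BJ)/def2-SVP in the gas phase stands at 38.7 kcal/mol above the minimum at the reactant end of the path; C3-N4 is 2.01 Å long (bond order 0.33), C3-C2 is 1.57 Å long (0.72), N4-O7 is 2.13 Å long (0.14), C9-O8 is 2.30 Å long (0.09). Take the same two atoms once more: 99% into that stretch the energy stands at -17.0 kcal/mol; C3-N4 is 1.44 Å long (bond order 0.94), C3-C2 is 2.04 Å long (0.08), N4-O7 is 2.73 Å long (0.00), C9-O8 is 2.58 Å long (0.01).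

The point at 99% of that stretch is not the path's end: its energy stands 29.9 kcal/mol above the minimum at the product end of the path. The step as a whole has a reaction energy of -46.9 kcal/mol in electronic energy between the minima at the two ends of the path at B3LYP-D3(BJ)/def2-SVP in the gas phase.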